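`C1N(c2ccccc2)CC[N:2](Cc2c3ccccc3[nH]c2C#N)C1.[CH3:8][Br:5]`

Two bonds change: N2-C8 and C8-Br5. I write the step down as drawn: `C1N(c2ccccc2)CC[N:2](Cc2c3ccccc3[nH]c2C#N)C1.[CH3:8][Br:5]>>[nH]1c2c(cccc2)c(C[N+:2]2([CH3:8])CCN(c3ccccc3)CC2)c1C#N.[Br-:5]`. N2-C8 forms. C8-Br5 breaks. In the substrate N2 carries three carbon neighbours. In the product it carries four, the new one being C8, and it bears a formal positive charge. Br5 stands alone as bromide with a formal negative charge. The change drawn is a substitution of halide by a tertiary amine. Now, what is open? How high is the saddle point? Which kind of energy do I quote it in? And where does the count begin? I take these one at a time. I fix my setting: the measure is gas-phase electronic energy, from the separate molecules, if nothing else is said. OrbMol v2 (a neural network potential) yielded both energies and geometries. I begin with the bare electronic energy. For this one saddle point I write down a barrier that comes to 24.2 kcal/mol above the separated molecules, in electronic energy. Next I move through the kinds of energy, as far as I can go here, to free energy. In the treatment after Grimme, each vibration's entropy lies between that of a harmonic oscillator and that of a free rotor, the softer the vibration the closer to the rotor, while zero-point energy and enthalpy stay harmonic. On the scale of free energy (1 atm, 298 K, Grimme's treatment of low modes), the barrier counted from the separate molecules is 13.7 kcal/mol higher than in electronic energy. I note the new figure: the saddle point carries a barrier that comes to 37.9 kcal/mol above the separated molecules, in free energy. Now the other question. Two partners offer two places to count from: apart, or paired. Counting from the complex of both partners instead of the separated molecules adds 6.0 kcal/mol to the electronic barrier. I take the paired count next. The same saddle point has a barrier that comes to 30.2 kcal/mol above the partners' complex, in electronic energy. I turn to the free energy once more. Here the saddle point has a barrier that comes to 32.1 kcal/mol above the complex of both partners, in free energy. The path was followed from one initial conformer. The potential was fitted to ωB97M-V/def2-TZVPD.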